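`CC(=O)[CH:8]=[N+:9]=[N-:4].C/[CH:5]=[CH:3]/C`

Five atoms carry the whole change: C8, N9 and N4 of `CC(=O)C=[N+]=[N-]` and the two alkene carbons C5 and C3 of `C/C=C/C`. At the saddle point these reacting atoms form a ring of five, with the acetyl carbonyl group s-trans to the reacting C8-N9 double bond. The labelled equation is `CC(=O)[CH:8]=[N+:9]=[N-:4].C/[CH:5]=[CH:3]/C>>CC(=O)[C@H:8]1[N:9]=[N:4][C@H:3](C)[C@H:5]1C`. C8 bears the acetyl group and one hydrogen, N9 is drawn with the positive charge, and the terminal N4 with the negative one. C5 and C3 each bear a methyl group and lie trans across the double bond. Two bonds form: C8-C5 is a new bond between carbon atoms, and N4-C3 is a new bond from the terminal nitrogen to the other alkene carbon. Within the drawn structures, C8-N9 drops to a single bond and C5-C3 drops to a single bond as well. The formal charges on the two nitrogen atoms are gone in `CC(=O)[C@H]1N=N[C@H](C)[C@H]1C`, whose ring holds three carbon atoms and two nitrogen atoms joined by a double bond.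

The saddle point and the minima on both sides were optimised at B3LYP-D3(BJ)/def2-SVP in the gas phase; every other level enters as a single point on those structures. How high is the barrier of this step, and by how much does the number differ when the level is exchanged? The convention comes first: unless something else is named, an energy here is an electronic energy at B3LYP-D3(BJ)/def2-SVP in the gas phase, and a barrier is counted from the separated molecules.

The shifts are taken one level at a time. For the level that keeps the B3LYP name, in electronic energy in the gas phase, the change from B3LYP-D3(BJ)/def2-SVP to B3LYP/6-31G(d)//B3LYP-D3(BJ)/def2-SVP raises the barrier, counted from the separated molecules, by 7.2 kcal/mol. For the next level, in electronic energy in the gas phase, the change from B3LYP-D3(BJ)/def2-SVP to M06-2X/6-311+G(d,p)//B3LYP-D3(BJ)/def2-SVP raises the barrier, counted from the separated molecules, by 2.9 kcal/mol. For the remaining level, in electronic energy in the gas phase, the change from B3LYP-D3(BJ)/def2-SVP to ωB97M-V/def2-TZVP//B3LYP-D3(BJ)/def2-SVP raises the barrier, counted from the separated molecules, by 4.2 kcal/mol.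

The barriers themselves come in the same order of levels: keeping the structures of the saddle point and of the minima on both sides as B3LYP-D3(BJ)/def2-SVP gave them, the barrier in electronic energy above the separated molecules in the gas phase is 16.9 kcal/mol at B3LYP-D3(BJ)/def2-SVP, 24.1 kcal/mol at B3LYP/6-31G(d), 19.8 kcal/mol at M06-2X/6-311+G(d,p) and 21.1 kcal/mol at ωB97M-V/def2-TZVP.

What does each level give for the energy of the ring closure as a whole? The optimisation yields a reaction energy of -24.6 kcal/mol in electronic energy between the separate, relaxed molecules of the two sides at B3LYP-D3(BJ)/def2-SVP in the gas phase. The first single point has a reaction energy of -19.8 kcal/mol in electronic energy between the separate, relaxed molecules of the two sides at B3LYP/6-31G(d)//B3LYP-D3(BJ)/def2-SVP in the gas phase. Next stands a reaction energy of -30.8 kcal/mol in electronic energy between the separate, relaxed molecules of the two sides at M06-2X/6-311+G(d,p)//B3LYP-D3(BJ)/def2-SVP in the gas phase. The series closes with a reaction energy of -31.4 kcal/mol in electronic energy between the separate, relaxed molecules of the two sides at ωB97M-V/def2-TZVP//B3LYP-D3(BJ)/def2-SVP in the gas phase.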